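`CN1[CH2:4][CH:1]=[C:7](c2ccc(Cl)cc2)[CH2:8]1`

The reactant ring holds one nitrogen and four carbons. The nitrogen carries a methyl group and stands between C4 and C8, both methylene carbons. C1 and C7 share the ring double bond; C7 bears the para-chlorophenyl group and C1 carries one hydrogen. C8 is therefore the ring neighbour of the aryl-bearing carbon, and C4 is the neighbour of C1. The whole change is `CN1[CH2:4][CH:1]=[C:7](c2ccc(Cl)cc2)[CH2:8]1>>Cn1[cH:4][cH:1][c:7](-c2ccc(Cl)cc2)[cH:8]1.[H][H]`. As drawn, from left to right, this step is a loss of dihydrogen from a five-membered ring (a 1,4-elimination across the ring).

The two departing hydrogens, H4 and H8, stand on C4 and C8, which are linked across the ring through the nitrogen on one side and through C1 and C7 on the other. Two bonds to hydrogen break, H4-C4 and C8-H8, and H4-H8 forms. C4-C1 and C7-C8 gain double-bond character, and C1-C7 loses it. In the product the ring retains its nitrogen, methyl group and aryl group, and C4, C1 and C8 each hold one hydrogen.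

The saddle point and the minima on both sides were optimised at B3LYP-D3(BJ)/def2-SVP, and every other level here is a single point on those geometries. How high is this saddle point, and how far does its barrier differ from one level to the next? What follows is electronic energy at B3LYP-D3(BJ)/def2-SVP in the gas phase wherever nothing else is named, with each barrier counted from the reactant at its lowest located minimum.

Each single point carries a shift from the geometry's own level. Going from B3LYP-D3(BJ)/def2-SVP to M06-2X/6-311+G(d,p)//B3LYP-D3(BJ)/def2-SVP, in electronic energy in the gas phase, raises the barrier, counted from the reactant at its lowest located minimum, by 3.3 kcal/mol. For the second single point, going from B3LYP-D3(BJ)/def2-SVP to PBE0-D3(BJ)/def2-SVP//B3LYP-D3(BJ)/def2-SVP, in electronic energy in the gas phase, moves the barrier, counted from the reactant at its lowest located minimum, by 0.9 kcal/mol, which counts as about the same. For the third, going from B3LYP-D3(BJ)/def2-SVP to ωB97X-D/def2-TZVP//B3LYP-D3(BJ)/def2-SVP, in electronic energy in the gas phase, raises the barrier, counted from the reactant at its lowest located minimum, by 3.5 kcal/mol.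

What, then, are the barriers themselves? Keeping the structures of the saddle point and of the minima on both sides as B3LYP-D3(BJ)/def2-SVP gave them, the barrier in electronic energy above the reactant at its lowest located minimum in the gas phase is 45.8 kcal/mol at B3LYP-D3(BJ)/def2-SVP, 49.1 kcal/mol at M06-2X/6-311+G(d,p), 44.9 kcal/mol at PBE0-D3(BJ)/def2-SVP and 49.3 kcal/mol at ωB97X-D/def2-TZVP.

What separates the two ends of the step? Each end is also a set of relaxed molecules, and the energy between them is the remaining open number. The calculation arrives at a 4.6 kcal/mol reaction energy in electronic energy between the separate, relaxed molecules of the two sides at B3LYP-D3(BJ)/def2-SVP in the gas phase, and next at a 5.6 kcal/mol reaction energy in electronic energy between the separate, relaxed molecules of the two sides at M06-2X/6-311+G(d,p)//B3LYP-D3(BJ)/def2-SVP in the gas phase. The remaining two single points give a 7.6 kcal/mol reaction energy in electronic energy between the separate, relaxed molecules of the two sides at PBE0-D3(BJ)/def2-SVP//B3LYP-D3(BJ)/def2-SVP in the gas phase and a 6.6 kcal/mol reaction energy in electronic energy between the separate, relaxed molecules of the two sides at ωB97X-D/def2-TZVP//B3LYP-D3(BJ)/def2-SVP in the gas phase.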